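The drawing begins at the methyl group on the pyrrole nitrogen: `Cn1c2c(=O)[nH]c[cH:3][c:7]2[c:10](-[c:9]2[c:2]([NH:4]CC3CC3)ccc[cH:5]2)[cH:6]1`. From that nitrogen the walk runs through the pyrrole ring, which shares an edge with a pyridone ring, to C10, then crosses the bond C9-C10 into a benzene ring carrying a secondary amine with a cyclopropylmethyl arm. That bond is the moving part. The motion is a rotation about the bond linking two aromatic rings, through the plane. Next to the axis, C7 belongs to a fused ring, C6 bears a hydrogen, C2 bears a nitrogen substituent and C5 bears a hydrogen. In the flat form C2 lines up with C6, and C5 with C7. The geometries and energies come from a neural network potential, OrbMol v2.

The forecaster, working from the drawing alone, saw contacts on both edges of the flat form: the amine nitrogen and its hydrogen pressing on H6, and H5 pushing into H3 in a bay-like contact. The five-membered ring splayed its outer bonds, which the forecaster thought eased both contacts compared with a six-membered partner, though a real ortho substituent and a peri hydrogen remained. This passage seemed the easier of the flat forms, as the amino group met the open H6 and not the crowded peri site. The amine was thought likely to help by turning its hydrogen toward H6 and laying the cyclopropylmethyl arm away, while the nitrogen and the bond angles at C9 and C10 gave a little. Conjugation between the electron-rich pyrrole and the aminophenyl ring was credited with recovering only a little energy. At the start the rings were pictured as strongly twisted but not perpendicular, the amine hydrogen perhaps gaining a weak contact with the pyrrole pi cloud, and the barrier was judged moderate.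

The calculation then tests that reading. Energies are gas-phase electronic energy, measured from the first minimum, unless said otherwise. The passage carries an 8.2 kcal/mol barrier in electronic energy. A single starting conformer stands behind the barrier. For the barrier in electronic energy the guess stood at 6.5 kcal/mol, 1.7 kcal/mol too low. The same top gives a barrier of 9.7 kcal/mol in free energy at 298 K, low modes after Grimme. End minus start comes to 0.9 kcal/mol in electronic energy, and the two count as level. In free energy at 298 K, the end minus the start is 0.4 kcal/mol. The potential was built to copy ωB97M-V/def2-TZVPD.

Attention now moves to the geometry. At the outset the twist of one ring against the other is about 50°, at the top 7°, at the finish about 65°. The forecast of 55° for the twist at the start was about 5° too wide. On the edge where C2 faces C6, the closest contact at the top is H4···H6 at 1.86 Å. Where C5 passes C7, H5···H3 closes to 1.80 Å at the top. The dihedral angle C2-C9-C10-C7 measures 172° at the top. C9-C10 keeps the value 1.48 Å from start to end. The angle C9-C10-C6 is 128° at all three points. The passage with C2 facing C7 was not computed.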